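Stand with me at the reactant end of this path and look at what you have been given: `F[C:2]Cl.Fc1cc(F)cc([SiH3:6])c1>>Fc1cc(F)cc([SiH2:6][C@H:2](F)Cl)c1`. As drawn, from left to right, this step is an insertion of a singlet carbene into the Si-H bond of a hydrosilane.

On the left you see two molecules. In the one, C2 carries one fluorine and one chlorine and nothing else. In the other, a six-membered ring bears two fluorines and a silyl group, and these three substituents alternate around the ring with a bare ring carbon between each pair. Si6 is attached to that ring and holds three hydrogens, one of them named H6.

Now read the right side. C2 carries its fluorine and its chlorine still, and beside them the former H6 and Si6. Si6 keeps the ring and its two other hydrogens. The ring and its fluorines stand on both sides as drawn. Compare the two sides and you can list the changes yourself: the C2-Si6 bond forms, the C2-H6 bond forms, and the Si6-H6 bond breaks. Keep these labels in hand; you will follow them along the path.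

You also need the ground rules for reading the numbers. The charges are IAO charges and the bond orders are of Wiberg's kind, in the IAO basis. What follows is electronic energy at B3LYP-D3(BJ)/def2-SVP in the gas phase, with each barrier counted from the complex of the two partners, wherever nothing else is named.

Now look at the atoms C2, Si6 and H6. At 2% of the stretch of the path in which the bonds change, the electronic energy at B3LYP-D3(BJ)/def2-SVP in the gas phase is 3.4 kcal/mol above the complex of the two partners, with C2-Si6 at 2.91 Å (bond order 0.08), C2-H6 at 2.47 Å (0.03), Si6-H6 at 1.50 Å (0.91).

Where does the transition state lie? The transition state lies at 66% of the stretch of the path in which the bonds change. How high does it stand? The calculation gives a barrier that comes to 8.0 kcal/mol in electronic energy above the complex of the two partners at B3LYP-D3(BJ)/def2-SVP in the gas phase. Right beside it stands a barrier that comes to 8.3 kcal/mol in electronic energy above the complex of the two partners at ωB97M-V/def2-TZVP//B3LYP-D3(BJ)/def2-SVP in the gas phase. And how far have the bonds come at that saddle point? The three forming and breaking bonds have made 38% of their change in bond order at the transition state, on average: by that measure (under 40% early, over 60% late) it is early; where it lies on the way, in per cent of the stretch, is another measure. The path runs in one stage.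

Now keep your eye on H6, the atom that passes from Si6 to C2. At 74% of the stretch of the path in which the bonds change, the electronic energy at B3LYP-D3(BJ)/def2-SVP in the gas phase is 7.0 kcal/mol above the complex of the two partners, with C2-Si6 at 2.09 Å (bond order 0.53), C2-H6 at 1.62 Å (0.45), Si6-H6 at 1.61 Å (0.47). The point at 74% of that stretch is not the path's end: its energy stands 72.3 kcal/mol above the minimum at the product end of the path. The step as a whole has a reaction energy of -65.3 kcal/mol in electronic energy between the minima at the two ends of the path at B3LYP-D3(BJ)/def2-SVP in the gas phase.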